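A: Start with the drawings. `N#Cc1cccc([C@:11]23[CH:6]=[CH:3][C@H:8]([CH:1]=[CH:9]2)[CH2:2][CH2:10]3)c1` and `Clc1ccccc1[C@:11]12[CH:6]=[CH:3][C@H:8]([CH:1]=[CH:9]1)[CH2:2][CH2:10]2` share one bicyclic skeleton, and each carries an aryl group on the bridgehead C11. The other bridgehead, C8, carries a hydrogen, and the two-carbon bridge C2 and C10 links C8 to C11.

B: Which bonds go?

A: C11-C10 and C8-C2 break. Ethylene leaves from C2 and C10, and the six-membered ring through C11, C9, C1, C8, C3 and C6 ends up as a benzene ring.

B: And what differs between the two reactions?

A: Only the group on C11, an atom that loses a bond. One member has a 3-cyanophenyl group and the other a 2-chlorophenyl group. The cyano group stands meta to the ring carbon bonded to C11, and the chlorine stands ortho to it.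

B: What would one have expected from the structures alone?

A: The forecaster reasoned that any electronic effect would have to be relayed through the aryl ring onto C11. It expected the meta cyano group to change the barrier hardly at all. The forecaster thought the ortho chlorine would raise the energy of the reactant, and that this would lower the barrier. The same chlorine was thought to twist the aryl ring in the transition state and cost conjugation there, which should push the barrier back up. The forecaster expected these two effects largely to cancel. It concluded that the two barriers would come out about the same.

B: Now the barriers.

A: Energies are given in electronic energy at ωB97M-V/def2-TZVP//B3LYP-D3(BJ)/def2-SVP in the gas phase, unless something else is named, and a barrier is counted from the reactant at its lowest located minimum. The blind forecast that the two barriers would come out about the same does not hold: the barrier in electronic energy above the reactant at its lowest located minimum at ωB97M-V/def2-TZVP//B3LYP-D3(BJ)/def2-SVP in the gas phase for the 2-chlorophenyl member, 35.8 kcal/mol, is higher than that for the 3-cyanophenyl member, 34.1 kcal/mol.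

B: And the gap?

A: In the calculation, the barrier in electronic energy above the reactant at its lowest located minimum at ωB97M-V/def2-TZVP//B3LYP-D3(BJ)/def2-SVP in the gas phase of the 2-chlorophenyl member lies 1.7 kcal/mol above that of the 3-cyanophenyl member. The blind forecast of 0.4 kcal/mol for the gap between the two barriers in electronic energy above the reactant at its lowest located minimum at ωB97M-V/def2-TZVP//B3LYP-D3(BJ)/def2-SVP in the gas phase came out 1.3 kcal/mol too small.

B: Then the transition states. By bond order is meant the Wiberg bond order in the IAO basis, at B3LYP-D3(BJ)/def2-SVP. The changed group stands on C11. The bond to ask about next is C11-C10, then C8-C2 at the other bridgehead. How far has each come?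

A: The two members are about the same in the mean share of their change in bond order that the two breaking bonds have made, the share of its change in bond order that C11-C10 has made, the share of its change in bond order that C8-C2 has made and the synchronicity, all at the transition state.

B: And within the 2-chlorophenyl member?

A: At the transition state of the 2-chlorophenyl member, C11-C10 and C8-C2 are about equally far along.

B: Where on the path do these saddle points sit?

A: The transition state is central in both members.

B: Where does the step end?

A: The reaction energy in electronic energy between the separate, relaxed molecules of the two sides at ωB97M-V/def2-TZVP//B3LYP-D3(BJ)/def2-SVP in the gas phase for the 3-cyanophenyl member, -1.5 kcal/mol, and that for the 2-chlorophenyl member, -1.2 kcal/mol, are about the same.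

B: One more pair: what are the barriers from the method of the geometries?

A: The barrier in electronic energy above the reactant at its lowest located minimum at B3LYP-D3(BJ)/def2-SVP in the gas phase for the 2-chlorophenyl member, 29.0 kcal/mol, is higher than that for the 3-cyanophenyl member, 26.7 kcal/mol.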